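`FC(F)(F)c1ccc([N:8]=[N+:3]=[N-:7])cc1.c1cc([C:6]#[CH:9])co1>>FC(F)(F)c1ccc(-[n:8]2[n:3][n:7][c:6](-c3ccoc3)[cH:9]2)cc1`

`FC(F)(F)c1ccc([N:8]=[N+:3]=[N-:7])cc1.c1coc([C:6]#[CH:9])n1>>FC(F)(F)c1ccc(-[n:8]2[n:3][n:7][c:6](-c3ncco3)[cH:9]2)cc1`

The two reactions shown share their class: either one, taken from left to right as drawn, is a 1,3-dipolar cycloaddition of an azide to an alkyne.

Same in both members: the left-hand side pairs the azide `FC(F)(F)c1ccc([N:8]=[N+:3]=[N-:7])cc1` with a terminal alkyne. The azide chain runs N8, N3, N7, with N8 on the benzene ring that carries the trifluoromethyl group para to it, a formal plus charge on N3 and a formal minus charge on N7. In the alkyne, C9 is the end carbon with its hydrogen and C6 is the inner carbon. In the 3-furyl member that alkyne is `c1cc([C:6]#[CH:9])co1`, in the oxazol-2-yl member `c1coc([C:6]#[CH:9])n1`. The right-hand sides are `FC(F)(F)c1ccc(-[n:8]2[n:3][n:7][c:6](-c3ccoc3)[cH:9]2)cc1` and `FC(F)(F)c1ccc(-[n:8]2[n:3][n:7][c:6](-c3ncco3)[cH:9]2)cc1`: each has a five-membered ring of N8, N3, N7, C6 and C9, with no formal charges. Two bonds form, N8-C9 and N7-C6, and these are what the right-hand side has that the left-hand side has not. No bond is gone outright; the triple bond C9-C6 becomes a ring bond.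

The one changed group is the one on C6. The 3-furyl group is a five-membered ring with one oxygen, joined through a carbon that has no bond to that oxygen; the oxazol-2-yl group is a five-membered ring with one oxygen and one nitrogen, joined through the carbon between the two. On the left-hand side the group sits directly on C6, an atom whose bonds change. On the right-hand side it sits on C6 again, now a ring carbon between N7 and C9.

Both reaction energies are defined alike: the difference between the separate, relaxed molecules of the two sides, with the left-hand side subtracted; what is compared throughout is the electronic reaction energy in the gas phase; lower means further towards the negative; at 1.0 kcal/mol or less apart, two reaction energies are too close to call; the structures of reactants and products were optimised once, at B3LYP-D3(BJ)/def2-SVP, and both levels use them.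

The 3-furyl member has a reaction energy of -64.9 kcal/mol at B3LYP/def2-SVP, the oxazol-2-yl member one of -67.8 kcal/mol: a difference of 2.9 kcal/mol, and the oxazol-2-yl member lies lower.

At B3LYP-D3(BJ)/def2-SVP the 3-furyl member shows a reaction energy of -70.8 kcal/mol, the oxazol-2-yl member one of -73.4 kcal/mol: the oxazol-2-yl member is lower in reaction energy by 2.6 kcal/mol.

On paper, the oxazol-2-yl member's reaction forwards and the 3-furyl member's backwards add up to an exchange, whose energy is the oxazol-2-yl member's reaction energy less the 3-furyl member's.

As the level changes, the 3-furyl member's reaction energy shifts by -5.9 kcal/mol, the oxazol-2-yl member's by -5.6 kcal/mol: the difference goes from -2.9 kcal/mol to -2.6 kcal/mol, a change of 0.3 kcal/mol.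

In this class, where 697 pairs of 504 reactions are counted, by size, reaction energies shift by 6.4 kcal/mol in the median and differences change by 0.5 kcal/mol; eight in ten differences change by no more than 1.0 kcal/mol; ranking is possible at B3LYP/def2-SVP for 446 pairs: at B3LYP-D3(BJ)/def2-SVP the ranking comes out the same in 388, opposite in 4, too close to call in 54; this pair is one of the pairs counted for the class.

For one more pair from the class, no correction is applied: the difference at B3LYP/def2-SVP is taken over at B3LYP-D3(BJ)/def2-SVP, and eight times out of ten that misses by 1.0 kcal/mol or less; of the 446 ranked pairs the ranking survives in 388; a difference changes by 0.5 kcal/mol in the median, a reaction energy on its own shifts by 6.4 kcal/mol: at least twice as much; whether either level is right in itself, these counts do not say.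

Carried over unchanged, this pair's difference would be off by 0.3 kcal/mol, within the 1.0 kcal/mol allowed; and the oxazol-2-yl member keeps the lower reaction energy from B3LYP/def2-SVP to B3LYP-D3(BJ)/def2-SVP.

How often such an estimate holds was counted on some computed cases of the class; for further cases it may hold less often.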